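Set the two reactions side by side: `CS[CH:8]=[C:6]=O.CC(C)(C)OC[CH:7]=[O:4]>>CS[C@H:8]1[C:6](=O)[O:4][C@H:7]1COC(C)(C)C` and `O=[C:6]=[CH:8]F.CC(C)(C)OC[CH:7]=[O:4]>>CC(C)(C)OC[C@H:7]1[C@@H:8](F)[C:6](=O)[O:4]1`. The aldehyde `CC(C)(C)OC[CH:7]=[O:4]` is common to both. What differs is one group on C8, the terminal carbon of the ketene: a methylthio group in `CS[CH:8]=[C:6]=O`, a fluorine in `O=[C:6]=[CH:8]F`. That group does not sit off at a distance. C8 is itself a reacting atom: C8-C7 forms there, while C6-O4 forms at the neighbouring carbon. C8-C6 drops to a single bond and C7-O4 drops to a single bond. Each product holds a four-membered lactone ring.

What can be asked of the structures before any energy is known? Only what the group ought to do to the ketene. The forecaster reasoned that fluorine would pull density out of the ketene and make C6 a better electrophile for the aldehyde oxygen. The forecaster argued that the lone pairs of fluorine would give back less than its inductive pull takes. The forecaster thought that the sulfur lone pairs would conjugate into the ketene and leave C6 less electrophilic. The forecaster expected the fluoro member to have the lower barrier, and it guessed a size for the gap.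

What follows is electronic energy at ωB97M-V/def2-TZVP on geometries from B3LYP-D3(BJ)/def2-SVP in the gas phase wherever nothing else is named, with each barrier counted from the separated molecules. The direction: the blind forecast that the fluoro member would have the lower barrier holds: the barrier in electronic energy above the separated molecules at ωB97M-V/def2-TZVP//B3LYP-D3(BJ)/def2-SVP in the gas phase for the fluoro member, 10.9 kcal/mol, is lower than that for the methylthio member, 20.5 kcal/mol. The blind forecast of 3.0 kcal/mol for the gap by which the fluoro member would lie below the other, both barriers taken in electronic energy above the separated molecules at ωB97M-V/def2-TZVP//B3LYP-D3(BJ)/def2-SVP in the gas phase, came out 6.6 kcal/mol too small. For the transition states, one difference stays in view: the barrier in electronic energy above the separated molecules at ωB97M-V/def2-TZVP//B3LYP-D3(BJ)/def2-SVP in the gas phase of the methylthio member lies 9.6 kcal/mol above that of the fluoro member.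

What has to be known next is what the group does at the saddle point itself. Does its own carbon look alike in the two members? The bond orders are of Wiberg's kind, in the IAO basis and the charges are IAO charges, at B3LYP-D3(BJ)/def2-SVP. Set side by side, the charge on C8 at the transition state of the fluoro member, -0.02 e, is more positive than that at the transition state of the methylthio member, -0.41 e.

That charge is one atom's. Does the difference reach the bonds? How far has C8-C7 come, on the carbon that carries the group? How far has C6-O4 come, and what do the other reacting atoms carry? The two members are about the same in the share of its change in bond order that C8-C7 has made, the share of its change in bond order that C6-O4 has made, the charge on C6, the charge on C7 and the charge on O4, all at the transition state.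

Where on the path do the two saddle points stand? The transition state is early in both members. And where does each step end, once the ring is closed? The reaction energy in electronic energy between the separate, relaxed molecules of the two sides at ωB97M-V/def2-TZVP//B3LYP-D3(BJ)/def2-SVP in the gas phase for the methylthio member, -33.8 kcal/mol, is higher than that for the fluoro member, -46.8 kcal/mol.

One check remains: what do the energies from the geometry's own method show? The barrier in electronic energy above the separated molecules at B3LYP-D3(BJ)/def2-SVP in the gas phase for the fluoro member, 6.6 kcal/mol, is lower than that for the methylthio member, 14.9 kcal/mol.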